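In `[CH2:3]=[CH:1][O:9][CH2:6]/[CH:5]=[CH:4]/c1cccnc1` the oxygen O9 links a vinyl group, C1 and C3, to an allyl chain, C6, C5 and C4. C4 carries a pyridyl ring joined through a ring carbon; C6 is a methylene group next to O9.

Which bonds must change to reach `[CH2:6]=[CH:5][C@@H:4]([CH2:3][CH:1]=[O:9])c1cccnc1`? C3-C4 forms and O9-C6 breaks. C1-O9 rises to a double bond, which gives the aldehyde, and C6-C5 rises to a double bond, which gives the terminal alkene. C3-C1 drops to a single bond and so does C5-C4. At the saddle point the reacting atoms form a ring of six atoms in the boat shape.

What would one expect for the energies? The forecaster reasoned that a carbonyl group replacing an alkene, with a carbon-carbon bond made at the cost of a carbon-oxygen bond, should release a good deal of energy. It reasoned that the alkene's conjugation with the pyridyl ring would be lost and that this should trim the release. For the barrier, the forecaster thought that the ring on C4 would stabilise the character building at that carbon. The boat was expected to cost extra energy over a chair.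

How are the energies counted? Throughout, barriers are counted from the reactant at its lowest located minimum; unless something else is named they are given in electronic energy, in the gas phase, at ωB97M-V/def2-TZVP//B3LYP-D3(BJ)/def2-SVP.

How high is the climb? For this saddle point the calculation gives a 38.0 kcal/mol barrier in electronic energy above the reactant at its lowest located minimum at ωB97M-V/def2-TZVP//B3LYP-D3(BJ)/def2-SVP in the gas phase. The blind forecast of 32.0 kcal/mol for the barrier in electronic energy above the reactant at its lowest located minimum at ωB97M-V/def2-TZVP//B3LYP-D3(BJ)/def2-SVP in the gas phase was 6.0 kcal/mol too low.

Where does the product lie? The blind forecast of -19.0 kcal/mol for the reaction energy in electronic energy between the separate, relaxed molecules of the two sides at ωB97M-V/def2-TZVP//B3LYP-D3(BJ)/def2-SVP in the gas phase was 5.8 kcal/mol too low.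

What does the kind of energy do to the barrier? With the vibrations counted, going from electronic energy to electronic energy with zero-point energy at B3LYP-D3(BJ)/def2-SVP in the gas phase lowers the barrier, counted from the reactant at its lowest located minimum, by 1.8 kcal/mol. One step further, going from electronic energy to enthalpy at B3LYP-D3(BJ)/def2-SVP in the gas phase lowers the barrier, counted from the reactant at its lowest located minimum, by 2.1 kcal/mol. The free energy with damped low modes comes out as a 36.7 kcal/mol barrier in free energy (low modes after Grimme, 1 atm) above the reactant at its lowest located minimum at ωB97M-V/def2-TZVP//B3LYP-D3(BJ)/def2-SVP in the gas phase.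

What is the standard state? For a dissolved species a free energy refers to a concentration of one mole per litre, where a gas refers to a pressure of one atmosphere. In that convention the harmonic value is a 37.0 kcal/mol barrier in free energy (harmonic, 1 M) above the reactant at its lowest located minimum at ωB97M-V/def2-TZVP//B3LYP-D3(BJ)/def2-SVP in the gas phase.

What do other levels give? Keeping the structures of the saddle point and of the minima on both sides as B3LYP-D3(BJ)/def2-SVP gave them, the barrier in electronic energy above the reactant at its lowest located minimum in the gas phase is 31.6 kcal/mol at B3LYP-D3(BJ)/def2-SVP, 40.2 kcal/mol at M06-2X/6-31G(d), 39.9 kcal/mol at M06-2X/def2-TZVP, 33.6 kcal/mol at PBE0-D3(BJ)/def2-TZVP and 38.0 kcal/mol at ωB97M-V/def2-TZVP.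

What does a continuum solvent change? For the polar medium, going from the gas phase to the SMD (solvation model based on density) continuum model of acetonitrile at B3LYP-D3(BJ)/def2-SVP, in electronic energy, moves the barrier, counted from the reactant at its lowest located minimum, by 0.9 kcal/mol, which counts as about the same. For the other medium, going from the gas phase to the SMD (solvation model based on density) continuum model of toluene at B3LYP-D3(BJ)/def2-SVP, in electronic energy, moves the barrier, counted from the reactant at its lowest located minimum, by 0.5 kcal/mol, which counts as about the same.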